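Student: If I quote a barrier for this rearrangement, how far does the number move when the level of theory changes?

Tutor: Let us begin with the bonds, taken from the labelled reaction `C[CH:3]1C([C:4](N)=[O:5])[CH:6]1[NH2:1]>>[H]/[N:1]=[CH:6]/C1[C:4](N)([OH:5])[CH:3]1C`. Two bonds are made: C3-C4 forms, and O5-H1 forms. Two bonds are given up: C6-C3 breaks, and N1-H1 breaks. In the reactant `C[CH:3]1[CH:6]([NH2:1])C1[C:4](N)=[O:5]`, C3 and C6 are neighbours in a three-membered carbon ring. C6 carries the amino group with N1 and H1, and the third ring carbon carries the amide group with C4 and O5. Once C3 lets go of C6 and binds C4, a new three-membered ring exists, built from C3, C4 and that third carbon. C6 ends up outside the ring. C6-N1 rises to a double bond, and C4-O5 drops to a single bond, with O5 now holding the former H1 as a hydroxyl group. The product is `[H]/N=C/C1C(C)C1(N)O`.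

At the saddle point the reacting atoms N1, H1, O5, C4, C3 and C6 form a ring of six atoms.

The saddle point and the minima on both sides of it were optimised at B3LYP-D3(BJ)/def2-SVP; every other level is a single point on those geometries. Two questions are open. How high is the barrier at each level? And how far does each of the other levels move it away from the value at the geometry's own level?

A word on convention comes before any energy: what follows is electronic energy at B3LYP-D3(BJ)/def2-SVP in the gas phase wherever nothing else is named, with each barrier counted from the minimum at the reactant end of the path.

For the climb itself, the calculation gives a barrier of 54.7 kcal/mol in electronic energy above the minimum at the reactant end of the path at B3LYP-D3(BJ)/def2-SVP in the gas phase. With the same functional and basis set, taken without the dispersion term, the calculation gives a barrier of 56.1 kcal/mol in electronic energy above the minimum at the reactant end of the path at B3LYP/def2-SVP//B3LYP-D3(BJ)/def2-SVP in the gas phase. With the other functional and the other basis set, it gives a barrier of 62.1 kcal/mol in electronic energy above the minimum at the reactant end of the path at ωB97M-V/def2-TZVP//B3LYP-D3(BJ)/def2-SVP in the gas phase.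

Now the reaction energies, in the same order of levels. At the geometry's own level the calculation gives a reaction energy of 21.2 kcal/mol in electronic energy between the minima at the two ends of the path at B3LYP-D3(BJ)/def2-SVP in the gas phase. Next comes a reaction energy of 21.5 kcal/mol in electronic energy between the minima at the two ends of the path at B3LYP/def2-SVP//B3LYP-D3(BJ)/def2-SVP in the gas phase. The third level gives a reaction energy of 20.9 kcal/mol in electronic energy between the minima at the two ends of the path at ωB97M-V/def2-TZVP//B3LYP-D3(BJ)/def2-SVP in the gas phase.

That leaves your question about the shifts of the barrier. According to the calculation, going from B3LYP-D3(BJ)/def2-SVP to B3LYP/def2-SVP//B3LYP-D3(BJ)/def2-SVP, in electronic energy in the gas phase, raises the barrier, counted from the minimum at the reactant end of the path, by 1.4 kcal/mol. For the remaining level, going from B3LYP-D3(BJ)/def2-SVP to ωB97M-V/def2-TZVP//B3LYP-D3(BJ)/def2-SVP, in electronic energy in the gas phase, raises the barrier, counted from the minimum at the reactant end of the path, by 7.4 kcal/mol.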